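The cyclobutyl member is drawn as `COC(=O)[C:2]1=[C:8](C2CCC2)[N:3](C)[C:6](=[O:10])[C:9]1=[O:1]>>COC(=O)[C:2](/[C:8](C1CCC1)=[N:3]/C)=[C:9]=[O:1].[C-:6]#[O+:10]`, and the 2-fluorophenyl member as `COC(=O)[C:2]1=[C:8](c2ccccc2F)[N:3](C)[C:6](=[O:10])[C:9]1=[O:1]>>COC(=O)[C:2](/[C:8](c1ccccc1F)=[N:3]/C)=[C:9]=[O:1].[C-:6]#[O+:10]`.

Read from left to right, both reactions drawn here are of one class: each is a loss of carbon monoxide from a pyrrole-2,3-dione to an imidoylketene.

Common to both members is everything except one substituent. Each reactant is a five-membered ring of four carbon atoms and one nitrogen atom, with a methyl group on the nitrogen, a methyl ester on one ring carbon and two adjacent carbonyl groups. Going round the ring from the nitrogen, N3 is bonded to C6, which carries O10; C6 is bonded to C9, which carries O1; C9 is bonded to C2, which bears the ester group; C2 is double-bonded to C8; and C8 is bonded in turn to N3. Two bonds break in each reaction, N3-C6 and C6-C9, and no bond forms. C6 leaves with O10 as carbon monoxide, and C6-O10 is drawn as a triple bond in that product. In the remaining chain, N3-C8 rises to a double bond, C2-C8 drops to a single bond, and C9-C2 rises to a double bond, which gives the ketene unit C2, C9 and O1 beside the imine unit C8 and N3. The one group that is changed stands on C8: a cyclobutyl ring in the cyclobutyl member, a benzene ring with fluorine beside its point of attachment in the 2-fluorophenyl member. C8 is in neither breaking bond; it is bonded directly to N3, an end of N3-C6, and both of its ring bonds change order. The products are the imidoylketene, still carrying that group on C8, and carbon monoxide.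

The kind of energy and the medium stay the same throughout: electronic energy, in the gas phase; two barriers that lie 1.0 kcal/mol or less apart count as too close to call; both members' barriers are counted from the reactant at its lowest located minimum; the energies at both levels rest on the geometries optimised at B3LYP-D3(BJ)/def2-SVP.

At B3LYP-D3(BJ)/def2-SVP, the cyclobutyl member has a barrier of 47.5 kcal/mol and the 2-fluorophenyl member one of 45.4 kcal/mol; between the two lies a gap of 2.1 kcal/mol, the 2-fluorophenyl member being the lower.

The barriers at ωB97M-V/def2-TZVP are 43.7 kcal/mol for the cyclobutyl member and 42.7 kcal/mol for the 2-fluorophenyl member; the gap, 1.0 kcal/mol, is too close to call.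

Between B3LYP-D3(BJ)/def2-SVP and ωB97M-V/def2-TZVP the two barriers move by -3.8 kcal/mol (the cyclobutyl member) and -2.7 kcal/mol (the 2-fluorophenyl member); the gap, the 2-fluorophenyl member's barrier less the cyclobutyl member's, goes from -2.1 kcal/mol to -1.0 kcal/mol: a move of 1.1 kcal/mol.

Among 202 counted pairs that 139 reactions of the class form, the median size of a barrier's move is 2.7 kcal/mol, that of a gap's move 0.5 kcal/mol; 1.0 kcal/mol or less is the move of eight gaps in ten; counted over the 139 pairs whose gap is called at B3LYP-D3(BJ)/def2-SVP: the same order at ωB97M-V/def2-TZVP in 118, the other order in none, too close to call in 21; this pair is one of those counted.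

With a further pair of the class in view, the gap at ωB97M-V/def2-TZVP is usually found within 1.0 kcal/mol of the gap at B3LYP-D3(BJ)/def2-SVP; a barrier by itself moves by 2.7 kcal/mol in the median, at least twice as far as a gap (0.5 kcal/mol); how true either level is lies outside these numbers.

This pair's gap moves by 1.1 kcal/mol, beyond the allowance of 1.0 kcal/mol; the order of the two is called at B3LYP-D3(BJ)/def2-SVP and too close to call at ωB97M-V/def2-TZVP.

How often such an estimate holds was counted on some computed cases of the class; for further cases it may hold less often.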